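Bonds to make and break in `C/C=C/[S:1]C.C[C:6](=[O:4])[O:3][OH:9]>>C/C=C/[S@:1](C)=[O:9].C[C:6]([OH:4])=[O:3]`: S1-O9 and H9-O4 form, O9-H9 and O9-O3 break. As drawn, from left to right, this step is an oxidation of a sulfide or thiophene at sulfur by a peracid.

The sulfide comes first. It is methyl propenyl sulfide: S1 carries two carbon groups, a methyl group and a propenyl group bonded through an alkene carbon, and the carbon-carbon double bond is drawn trans. S1 has two single bonds on the left of the arrow and no oxygen on it. The peracid is peracetic acid. C6 carries a methyl group, a double bond to O4 and a single bond to O3. O3 is joined to O9, and O9 carries H9. So the named atoms of the peracid form one open chain: O4, C6, O3, O9, H9. All five of them take part in the bond changes.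

O9 is the atom handed over: it gives up both of its bonds, to O3 and to H9, and ends up on S1. At C6 the two oxygens trade roles: C6-O4 drops to a single bond, O3-C6 rises to a double bond. C6 keeps its methyl group and both oxygens throughout. The methyl and propenyl groups on S1 stay as drawn, alkene included; none of the bonds in them changes.

New on the right: S1 bears O9, drawn as a double bond, beside its two carbon groups, and S1 is drawn with a defined configuration, so the sulfoxide appears as one stereoisomer. The acetic acid carries the former H9 on O4, with O3 as its carbonyl oxygen.

Geometries from B3LYP-D3(BJ)/def2-SVP; on them electronic energies in the gas phase, barriers from the separated molecules. At B3LYP-D3(BJ)/def2-SVP this step's barrier is 7.7 kcal/mol, at ωB97M-V/def2-TZVP 17.2 kcal/mol: a move by +9.5 kcal/mol. Over 56 steps of the class, computed alike, that change has a median of +10.6 kcal/mol; its middle eight tenths run from +9.7 kcal/mol to +12.2 kcal/mol: this step lies under the lower end of that span. In eight of ten or more of these steps the class's median, added to the barrier at B3LYP-D3(BJ)/def2-SVP, gave the barrier at ωB97M-V/def2-TZVP to within 1.6 kcal/mol: on a next step of the class computed alike allow for that much. Held against this step: the sum, 18.3 kcal/mol, lies 1.1 kcal/mol from the barrier at ωB97M-V/def2-TZVP, 17.2 kcal/mol: inside the allowance.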